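The question is what barrier and what transition state belong to the step `O=C(C(F)(F)F)/[CH:1]=[CH:2]/[CH2:9][B:3]1OCCO1>>O=C(C(F)(F)F)[C@H:1]([CH:2]=[CH2:9])[B:3]1OCCO1`.

The forecaster pictured B3 bridging C1 and C9 with C2 as the hinge. The forecaster reasoned that the enone of the reactant would have its carbonyl group strongly activated by the trifluoromethyl group. It reasoned that this conjugation would be lost in the product. The forecaster concluded that the step should therefore be uphill. It inferred that the transition state should lie late. The forecaster judged the boron of the ring a weak Lewis acid, because the two ring oxygens would feed its empty orbital. That would raise the cost of the bridging arrangement. The forecaster thought that the electron-poor alkene would make C1 a poor donor toward boron as well. It reasoned that a contact between the carbonyl oxygen and boron might offset part of this cost. From these opposing effects the forecaster inferred a value for the barrier. The forecaster expected both boron-carbon distances to be stretched at the transition state, and it expected the new bond to be slightly shorter than the old one.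

Now the structures as drawn. In the reactant, B3 stands on C9, the trifluoroacetyl group stands on C1, and C1 and C2 share the double bond. In the product, B3 stands on C1 and the double bond lies between C2 and C9. In both structures the boron atom belongs to a five-membered ring with two oxygen atoms. C1 in the product carries hydrogen, the boron ring, the vinyl group and the trifluoroacetyl group. B3-C1 forms and B3-C9 breaks, while C9-C2 rises to a double bond and C2-C1 drops to a single bond.

The step drawn here, read from left to right, is a 1,3-borotropic shift of an allylboron compound. The path runs in one stage.

The next question is the energy. The level is ωB97M-V/def2-TZVP//B3LYP-D3(BJ)/def2-SVP in the gas phase and the energies are given in electronic energy, unless something else is named; a barrier is counted from the minimum at the reactant end of the path. For the step as a whole the calculation places a 3.6 kcal/mol reaction energy in electronic energy between the minima at the two ends of the path at ωB97M-V/def2-TZVP//B3LYP-D3(BJ)/def2-SVP in the gas phase. The climb comes out as a barrier of 37.6 kcal/mol in electronic energy above the minimum at the reactant end of the path at ωB97M-V/def2-TZVP//B3LYP-D3(BJ)/def2-SVP in the gas phase. The blind forecast of 31.0 kcal/mol for the barrier in electronic energy above the minimum at the reactant end of the path at ωB97M-V/def2-TZVP//B3LYP-D3(BJ)/def2-SVP in the gas phase was 6.6 kcal/mol too low.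

How long are the two bonds to boron? For the bond that forms, the optimised structures have B3-C1 measuring 1.59 Å at the product end of the path and B3-C1 measuring 1.90 Å at the transition state. The forecast of 2.05 Å for B3-C1 was 0.15 Å too long, which counts as a hit. For the bond that breaks, the computed geometries have B3-C9 measuring 1.58 Å at the reactant end of the path and B3-C9 measuring 1.95 Å at the transition state. The forecast of 2.15 Å for B3-C9 was 0.20 Å too long. B3-C1 at the transition state, 1.90 Å, is shorter than B3-C9, 1.95 Å.

Where do the charges stand? Charges are IAO charges and bond orders are Wiberg bond orders in the IAO basis, at B3LYP-D3(BJ)/def2-SVP. On the boron atom the calculation has B3 with a charge of 0.50 e at the reactant end of the path and B3 with a charge of 0.53 e at the transition state. The carbon of the old bond shows C9 with a charge of -0.40 e at the reactant end of the path and C9 with a charge of -0.30 e at the transition state. The carbon of the new bond shows C1 with a charge of -0.23 e at the reactant end of the path and C1 with a charge of -0.29 e at the transition state.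

How far have the bonds come? The two bonds to boron carry a bond order of 0.41 for B3-C1 and a bond order of 0.40 for B3-C9. Along the carbon chain the computed structure has a bond order of 1.37 for C9-C2 and a bond order of 1.16 for C2-C1. B3-C1 has made 45% of its change in bond order, and B3-C9 has made 59% of its change in bond order. The two forming and breaking bonds have made 52% of their change in bond order on average. The blind forecast that the transition state would be late does not hold: the transition state is central.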